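What has to be known is what reacts: `c1(c2c([nH]cc2C(c2ccc(Cn3c(nc4c3ccnc4)C)c(c2)F)=O)ccc1)[C:2]#[CH:9].c1cc(ccc1C[N:6]=[N+:7]=[N-:4])F>>c1c(C(c2cc(c(Cn3c(C)nc4cnccc34)cc2)F)=O)c2c(cccc2-[c:2]2[cH:9][n:6]([n:7][n:4]2)Cc2ccc(F)cc2)[nH]1`. The forecaster saw the structures, the changing bonds, the method and the questions, and no number. The forecaster thought first that neither partner would be strongly activated. It reasoned that the fluorine on the benzyl ring of the azide would be too remote to matter. The forecaster expected the neighbouring ketone to lower the acceptor orbital of the alkyne only modestly.

What, then, would have to be paid for? The main cost should be bending both partners out of linearity, and it should be only partly repaid by early bond formation. The forecaster reasoned that dispersion between the partners in the gas phase would trim the barrier slightly. Aryl conjugation should trim it a little further.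

How close would the reacting atoms come? The forecaster expected the terminal carbon C9, being unhindered, to approach more closely. It reasoned that bonding there would place developing density on C2, where the aryl ring could stabilise it. The forecaster argued that C2-N4 should be the longer bond because C2 would be more hindered and conjugated.

Each of these claims needs a number to test it. Read left to right, the step is a cycloaddition of an azide to a terminal alkyne that gives the 1,4-triazole. The neural network potential OrbMol v2 produced both geometries and energies. The potential aims to copy ωB97M-V with def2-TZVPD. A small network trained on related steps at the potential's target DFT level corrected geometries and energies alike. Here gas-phase electronic energy is meant, counted from the separated molecules.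

What is the overall balance of the step? The calculation puts it at a reaction energy of -81.2 kcal/mol between the separated, relaxed molecules of both sides. That balance says nothing yet about the height of the saddle point, so the height must be asked for separately. How high is it? The computed answer is an 11.7 kcal/mol barrier. The blind forecast of 19.0 kcal/mol for the barrier came out 7.3 kcal/mol too high. A single initial conformer stands behind the barrier.

What do the bonds look like at the transition state? Bond orders (Wiberg) and charges come from GFN2-xTB. The two forming bonds stand at a C9-N6 bond order of 0.25 at the saddle and a C2-N4 bond order of 0.25. In the same structure the alkyne carbons and the azide nitrogens show a C9-C2 bond order of 2.53 and an N7-N4 bond order of 2.05.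

Distances need a yardstick too. What do the new bonds measure in the triazole ring? The product has C9-N6 of length 1.35 Å in the path's last minimum and C2-N4 at 1.36 Å at the path's end.

Now the distances at the transition state, one bond at a time. The optimised structure has a C9-N6 length of 2.11 Å at the saddle. The forecast of 2.13 Å for C9-N6 came out 0.02 Å too long. The other new bond appears with a C2-N4 separation of 2.16 Å at the saddle. The guess of 2.26 Å for C2-N4 was 0.10 Å too long.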